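`COC(=O)[C:8]1=[C:2](C)[O:7][C:3](=[O:6])[C:10]1=[O:9]`

As drawn, a methyl group sits on C2, a methyl ester group sits on C8, and C3 and C10 each carry a carbonyl oxygen, O6 on C3 and O9 on C10. The reaction: `COC(=O)[C:8]1=[C:2](C)[O:7][C:3](=[O:6])[C:10]1=[O:9]>>COC(=O)[C:8]([C:2](C)=[O:7])=[C:10]=[O:9].[C-:3]#[O+:6]`. The step drawn here, read from left to right, is a loss of carbon monoxide from a furan-2,3-dione to an alpha-oxoketene.

Writing the ring out for later: five members, running C8, C2, O7, C3, C10 and back to C8. O7 is the one ring atom that isn't carbon, and C8-C2 is the one double bond inside the ring. C3 is bonded to O7, to O6 and to C10, which makes it the carbonyl carbon of a ring ester. C10 is a ketone carbon, bonded to C3 and C8, so the two ring carbonyl groups sit side by side. Neither the methyl group on C2 nor the ester group on C8 has a bond that changes in this step.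

Two bonds break, both at C3: O7-C3 and C3-C10. Nothing new gets joined: no two atoms that were apart end up bonded. C3 leaves the ring with O6 still on it, and C3-O6 rises to a triple bond in carbon monoxide. In the remaining chain, O7-C2 rises to a double bond, C8-C2 drops to a single bond, and C10-C8 rises to a double bond. The ring is gone: C2 is a ketone carbon bearing its methyl group, C8 bears the ester group and this acetyl unit, and C10 is the ketene carbon, between C8 and O9.

The geometries come from B3LYP-D3(BJ)/def2-SVP; the barriers, electronic energies in the gas phase, count from the reactant at its lowest located minimum. Between M06-2X/def2-TZVP and ωB97M-V/def2-TZVP this step's barrier moves by -0.4 kcal/mol: from 27.9 kcal/mol to 27.5 kcal/mol. Eight of ten of the 219 steps of its class computed alike show a move between -1.5 kcal/mol and -0.4 kcal/mol, with a median of -1.0 kcal/mol: this step lies at the upper edge of that span. A next step of this class computed alike: its barrier at M06-2X/def2-TZVP plus the class's median, give or take 0.6 kcal/mol, is what to expect at ωB97M-V/def2-TZVP: it held in eight of ten or more of these steps. Held against this step: the sum, 26.9 kcal/mol, lies 0.6 kcal/mol from the barrier at ωB97M-V/def2-TZVP, 27.5 kcal/mol: inside the allowance.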